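Begin with the bond that moves: in each molecule here, a single bond joins two aromatic rings, and one ring has to swing past the other about that bond. Here is `C(C)(n1c2ccc(OC)[cH:8][c:7]2[c:1]([c:3]1/[CH:9]=C/C(=O)OC)-[c:6]1[c:4](nc2ccccc2[n:5]1)[Cl:2])C`, case A. Its axis, C1-C6, runs from a five-membered ring with one nitrogen, fused to a benzene ring, to a six-membered ring with two nitrogens, also fused to a benzene ring. And here is `c1(N(CCCC)CC)c2n[n:12][n:14](-[c:10]3[c:15](cc(c[c:11]3[Cl:18])OC)[O:13]C)[c:16]2[n:17]c(C)n1`, case B. Its axis, N14-C10, runs from a five-membered ring with three nitrogens, fused to a six-membered ring with two nitrogens, to a benzene ring.

What do the two share? The step, each time, is the passage of two joined aromatic rings through one plane. At both axes a five-membered ring meets a six-membered ring, and each ring offers two flanking atoms. What differs at the moving part? Case A turns about a bond between two carbons, case B about a bond from a ring nitrogen to a carbon. The molecules differ in more than the groups next to the axis. Where do the numbers come from? Behind the energies and geometries stands OrbMol v2 (a neural network potential).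

Take case A first, and follow the atoms round with your finger. Next to the axis of case A, C7 belongs to a fused ring, C3 bears an alkene or imine carbon, N5 is bare and C4 bears a chlorine. In the flat form of case A C3 lines up with N5, and C7 with C4. The twist about C1-C6 of case A reads 1° at the top, against about 60° at the outset and about 55° at the finish, and the dihedral angle C3-C1-C6-C4 of case A measures -178° at the top. Where C3 of case A passes N5, C9···N5 closes to 2.46 Å at the top, and where C7 of case A passes C4, H8···Cl2 closes to 2.33 Å at the top. The angle C1-C6-N5 of case A moves from 119° through 113° at the top to 118°, and at the top C1-C6 of case A comes to 1.48 Å; it is 1.47 Å at the outset and 1.47 Å at the finish. The group joined through C9-C3 of case A turns as well. What does the passage cost? Gas-phase electronic energy is meant, measured from the starting form. The path crosses a saddle point 10.4 kcal/mol above the start for case A. One starting conformer of each molecule was followed. End minus start of case A comes to 0.6 kcal/mol, and the two count as level. The potential imitates ωB97M-V/def2-TZVPD.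

Now turn to the other drawing and read it the same way. Of the four atoms beside the axis of case B, N12 is bare, C16 belongs to a fused ring, C15 bears a methoxy group and C11 bears a chlorine. At the top C16 of case B faces C15 and N12 faces C11. The twist of one ring against the other of case B moves from about 80° through 0° at the top to about 80°, and at the top the dihedral angle C16-N14-C10-C11 of case B comes to 180°. On the edge where C16 of case B faces C15, the closest contact at the top is N17···O13 at 2.52 Å, and where N12 of case B passes C11, N12···Cl18 closes to 2.74 Å at the top. The angle N12-N14-C10 of case B moves from 122° through 114° at the top to 122°, and at the top N14-C10 of case B comes to 1.45 Å; it is 1.41 Å at the outset and 1.41 Å at the finish. The path here carries a barrier of 23.0 kcal/mol for case B. The end of case B lies at 0.1 kcal/mol against the start, which counts as level. One transition state was computed in each molecule, and more may exist. Which molecule pays the dearer toll? Case B has the higher barrier, 12.6 kcal/mol above that of case A.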